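`c1coc([C@@H:8]([CH3:1])[O:4][CH:9]=[O:2])c1`

Student: How does this formate ester come apart, and how high is the climb?

Tutor: Let's go slowly and start with what is drawn. The furan ring sits directly on C8. C1 is the methyl carbon next to C8, and H1 is one of its hydrogens. O4 joins C8 to the formyl carbon C9, which carries the double-bonded O2. The step as drawn is `c1coc([C@@H:8]([CH3:1])[O:4][CH:9]=[O:2])c1>>c1coc([CH:8]=[CH2:1])c1.[O:4]=[CH:9][OH:2]`.

As drawn, from left to right, this step is an ester pyrolysis (syn elimination of an acid from a carboxylic or carbonic ester).

Read the bonds off the two sides. H1-O2 forms, H1-C1 breaks and C8-O4 breaks. C1-C8 rises to a double bond, O4-C9 rises to a double bond, and C9-O2 drops to a single bond. At the transition state the reacting atoms form a ring of six atoms.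

What could one say from the structures alone? The forecaster reasoned that C8-O4 would be the weaker link. It reasoned that the furan ring on C8 would stabilise developing positive charge there. The forecaster expected cleavage of C8-O4 to run ahead of the transfer of H1 to O2, since H1 on its methyl carbon would be unactivated. The forecaster pictured one continuous stage through one transition state. It judged that the transition state would be central, since C8-O4 and H1-O2 would both be partly changed at the saddle point. The forecaster thought the furan ring would lower the barrier by conjugating with the new double bond. It thought that formate would be a slightly better leaving group.

Now walk the path. Two conventions come with the numbers. Unless something else is named, an energy here is an electronic energy at B3LYP-D3(BJ)/def2-SVP in the gas phase, and a barrier is counted from the minimum at the reactant end of the path. By bond order is meant the Wiberg bond order in the IAO basis.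

Keep your eye on C8-O4 and H1-O2 here: at 23% of the stretch of the path in which the bonds change the electronic energy at B3LYP-D3(BJ)/def2-SVP in the gas phase is 23.0 kcal/mol above the minimum at the reactant end of the path, with H1-O2 at 1.91 Å (bond order 0.04), H1-C1 at 1.10 Å (0.88), C8-O4 at 1.85 Å (0.63).

Where does the transition state lie? The transition state comes at 68% of the stretch of the path in which the bonds change. The blind forecast that the transition state would be central holds: judged by how far the bond changes have come at the transition state, 50% on average (under 40% early, over 60% late), the transition state is central; the per cent of the stretch says where it lies on the way, which is another measure.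

How high is the climb? The calculation finds a barrier in electronic energy above the minimum at the reactant end of the path at ωB97M-V/def2-TZVP//B3LYP-D3(BJ)/def2-SVP in the gas phase that comes to 43.9 kcal/mol. Beside it stands a barrier in electronic energy above the minimum at the reactant end of the path at B3LYP-D3(BJ)/def2-SVP in the gas phase that comes to 36.8 kcal/mol. The blind forecast of 38.0 kcal/mol for the barrier in electronic energy above the minimum at the reactant end of the path at B3LYP-D3(BJ)/def2-SVP in the gas phase lies 1.2 kcal/mol over the calculated value and counts as a hit.

Do the bonds change together or one after the other? The blind forecast that the path would run in one stage holds: along the path the bonds change in one stage. As to the sequence, the forecast that C8-O4 would change before H1-O2 along the path holds: along the path H1-O2 lags behind C8-O4. Along the path H1-C1 and H1-O2 change together.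

Now look at H1-O2 and H1-C1 again: at 97% of the stretch of the path in which the bonds change the electronic energy at B3LYP-D3(BJ)/def2-SVP in the gas phase is 16.9 kcal/mol above the minimum at the reactant end of the path, with H1-O2 at 0.99 Å (bond order 0.74), H1-C1 at 1.78 Å (0.09), C8-O4 at 2.42 Å (0.03).

The point at 97% of that stretch is not the path's end: its energy stands 10.8 kcal/mol above the minimum at the product end of the path. The calculation gives a reaction energy in electronic energy between the minima at the two ends of the path at B3LYP-D3(BJ)/def2-SVP in the gas phase that comes to 6.1 kcal/mol.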